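What has to happen for `CS[C:1](=[S:4])[O:9][c:5]1ccc(-c2c(F)c(F)c(F)c(F)c2F)cc1>>CS[C:1]([S:4][c:5]1ccc(-c2c(F)c(F)c(F)c(F)c2F)cc1)=[O:9]` to go, and how much does it cost?

Let's start with the bonds: C5-O9 breaks and C5-S4 forms. Both O9 and S4 stay attached to C1 in the two structures. On the left, C1 carries the double bond to S4, and on the right it carries the double bond to O9, so C1-S4 drops to a single bond and O9-C1 rises to a double bond. As drawn, from left to right, this step is a 1,3 shift of an aryl group from oxygen to sulfur in O-aryl thiono compounds.

Now look at the neighbours. C5 belongs to a six-membered benzene ring, and the ring position opposite C5 bears a pentafluorophenyl group. C1 also carries a methylthio group, which stays in place.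

That leaves several open questions. How long are the two bonds to C5 at the saddle point? Has one of them come further than the other? What happens to the charges on the two atoms that trade C5? How high is the barrier, and where does the step end?

Take the geometry next. The reactant has C5-O9 at 1.39 Å at the reactant end of the path, and the product has C5-S4 at 1.78 Å at the product end of the path. Between these two structures, the saddle point shows lengths of 2.29 Å for C5-S4 and 1.85 Å for C5-O9 at the transition state.

For progress we need a scale: charges are IAO charges and bond orders are Wiberg bond orders in the IAO basis, at B3LYP-D3(BJ)/def2-SVP. On that scale, the two bonds to C5 show a bond order of 0.54 for C5-S4 at the transition state and a bond order of 0.43 for C5-O9. C5-S4 stands at 52% of its change in bond order, and C5-O9 stands at 54% of its change in bond order. C5-O9 and C5-S4 are about equally far along at the transition state.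

The pair on C1 shows a bond order of 1.42 for O9-C1 at the transition state and a bond order of 1.32 for C1-S4. As for the whole path, the path has a single stage, and the saddle point is central.

Now the charges. The sulfur atom carries a charge of -0.15 e on S4 at the reactant end of the path, set beside a charge of -0.03 e on S4 at the transition state. The oxygen atom carries a charge of -0.29 e on O9 at the reactant end of the path, set beside a charge of -0.37 e on O9 at the transition state.

That brings us to the energy, where energies are given in electronic energy at B3LYP-D3(BJ)/def2-TZVP//B3LYP-D3(BJ)/def2-SVP in the gas phase and a barrier is counted from the minimum at the reactant end of the path, unless something else is named. For the height of this step, the calculation gives a barrier that comes to 37.1 kcal/mol above the minimum at the reactant end of the path, in electronic energy at B3LYP-D3(BJ)/def2-TZVP//B3LYP-D3(BJ)/def2-SVP in the gas phase. The step ends, in the same calculation, with a reaction energy of -15.7 kcal/mol between the minima at the two ends of the path, in electronic energy at B3LYP-D3(BJ)/def2-TZVP//B3LYP-D3(BJ)/def2-SVP in the gas phase.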